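`N#C[C:9]([O:4][CH2:6][CH:7]=[CH2:5])=[S:8]`

Ring to keep in view, six atoms: S8, C9, O4, C6, C7, C5, in `N#C[C:9]([O:4][CH2:6][CH:7]=[CH2:5])=[S:8]>>N#C[C:9](=[O:4])[S:8][CH2:5][CH:7]=[CH2:6]`. Note to self: the starting molecule is a thiono compound with an allyl group on oxygen. C9 carries the cyano group, a double bond to S8 and a single bond to O4. O4 carries the methylene carbon C6, C6 is joined to C7, and C7 is double-bonded to the methylene end C5. The three allyl carbons carry hydrogens and nothing else. Now the changes, going round once. At the sulfur end S8-C5 forms, and at the oxygen end O4-C6 breaks. On the thiono carbon, C9-O4 rises to a double bond and S8-C9 drops to a single bond. In the allyl chain, C6-C7 rises to a double bond and C7-C5 drops to a single bond. New in the product: C9 is a carbonyl carbon, S8 bears the allyl group through C5, and C6 is the methylene end.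

We have computed 40 reactions of this reaction's class ourselves and counted them into a card (a summary in numbers, counted over reactions of one class); as drawn, each of them is a [3,3] rearrangement of an O-allylic thiono compound to the S-allylic thiolo compound, drawn as one step; all of them start from an O-allylic S-methyl xanthate, N,N-dimethylthionocarbamate, O-methyl thionocarbonate or thionoester, and bear on the allyl part no group, one group on the middle carbon, or two methyl groups on the carbon that bears oxygen or the far end carbon; for each the path counted is the one that passes through a boat-shaped saddle point. Energies are electronic energies at ωB97M-V/def2-TZVP//B3LYP-D3(BJ)/def2-SVP in the gas phase; a barrier counts from the minimum at the reactant end of the path. The card's barriers: median 31.5 kcal/mol; eight in ten from 26.7 kcal/mol to 34.3 kcal/mol. The card checks itself: one member is left out and estimated by the median of the rest, and so each in turn; the mean miss is 2.1 kcal/mol, and 65% of the members are met within two kcal/mol. The estimate for this reaction is 31.5 kcal/mol: the median of the members beside it. 30.1 kcal/mol is the barrier from this reaction's own calculation. The range of eight in ten of the card's barriers has this one inside it. The estimate came out 1.4 kcal/mol too high, a miss smaller than the card's mean error of 2.1 kcal/mol. At the saddle point, for S8-C5 eight of ten of the card's reactions have 2.43 Å to 2.67 Å, the card estimates 2.58 Å, and the calculation gives 2.60 Å; for O4-C6 eight of ten of the card's reactions have 1.83 Å to 1.94 Å, the card estimates 1.90 Å, and the calculation gives 1.93 Å.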